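In `O[CH3:4].C=[C:3](C)[NH2:1]>>C=[C:3](C)[CH2:4]O.[NH3:1]`, the bonds to be made are C4-C3 and H4-N1, and the bonds to be broken are C4-H4 and C3-N1. The steps of one class all share one pattern of changing bonds between the same elements; in this step a carbon-carbon bond forms, a hydrogen-nitrogen bond forms, a carbon-hydrogen bond breaks and a carbon-nitrogen bond breaks; the members are steps that start from two molecules, taken from a public data set and computed anew. In the steps of one class the same bonds change and the same ones share an atom; the members have at most 10 non-hydrogen atoms. The first reactant, `[CH3:4]O`, is methanol: C4 is its only carbon, and it bears the hydroxyl group, H4 and two further hydrogens. The second reactant, `C=[C:3](C)[NH2:1]`, is an enamine: C3 is an alkene carbon, doubly bonded to a terminal methylene group and singly bonded to a methyl group and to the amino group, whose nitrogen N1 carries two hydrogens. Both reactants are neutral and acyclic as drawn. C4 is a saturated carbon and C3 an alkene carbon, and the nitrogen N1 is the atom that C3 gives up. H4 passes from C4 to N1, while C3 exchanges N1 for C4. At the saddle point, C3, C4, H4 and N1 form a ring of four atoms. The new C4-C3 bond gives `C=[C:3](C)[CH2:4]O`, an allylic alcohol in which C3 bears C4 where the amino group stood. The new H4-N1 bond gives ammonia, `[NH3:1]`, in which N1 now bears three hydrogens. Geometries from B3LYP-D3(BJ)/def2-SVP; on them electronic energies in the gas phase, barriers from the separated molecules. This step's barrier is 79.8 kcal/mol at B3LYP/def2-SVP and 74.7 kcal/mol at B3LYP-D3(BJ)/def2-SVP: it moves by -5.1 kcal/mol. The 130 steps of its class computed alike show -6.1 kcal/mol in the median for that change, eight of ten between -7.7 kcal/mol and -4.8 kcal/mol: this step lies inside that span. For a next step computed alike expect the barrier at B3LYP-D3(BJ)/def2-SVP within 1.6 kcal/mol of its barrier at B3LYP/def2-SVP plus the class's median: of the steps counted, eight of ten or more bear that out. Taken as it is, this step's barrier at B3LYP/def2-SVP misses the one at B3LYP-D3(BJ)/def2-SVP by 5.1 kcal/mol; adding the median gives 73.7 kcal/mol and leaves 1.0 kcal/mol: within the allowance. This step is one of the 130 steps counted.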